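`CC(C)(C)[N:6]=[N+:7]=[N-:5].FC(F)C[C:9]#[CH:2]>>CC(C)(C)[n:6]1[n:7][n:5][cH:2][c:9]1CC(F)F`

`C=C[N:6]=[N+:7]=[N-:5].FC(F)C[C:9]#[CH:2]>>C=C[n:6]1[n:7][n:5][cH:2][c:9]1CC(F)F`

The two reactions drawn here belong to one class: read from left to right, each is a 1,3-dipolar cycloaddition of an azide to an alkyne.

Both the tert-butyl member and the vinyl member take the same alkyne, `[CH:2]#[C:9]CC(F)F`: a terminal alkyne whose triple bond joins C2, which carries a hydrogen, to C9, which carries a methylene group attached to a carbon with two fluorine atoms. The azide chain is also common to both, with N6 bearing the substituent, N7 in the centre with a formal positive charge, and N5 at the end with a formal negative charge. Two bonds form in each reaction: N6-C9 and N5-C2. The drawing shows no bond breaking, and C9 and C2 remain joined, now within a ring. The one group that is changed stands on N6, an atom that gains a bond. The tert-butyl member has there a tert-butyl group, `CC(C)(C)[N:6]=[N+:7]=[N-:5]`, whose central carbon holds three methyl groups; the vinyl member has a vinyl group, `C=C[N:6]=[N+:7]=[N-:5]`, whose two carbons are joined by a double bond. Each product is a triazole, a ring of five atoms made up of N6, N7, N5, C2 and C9, with the changed group on N6, the fluorinated chain on the neighbouring C9 and a hydrogen on C2: `CC(C)(C)n1nncc1CC(F)F` and `C=Cn1nncc1CC(F)F`.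

Two barriers that lie 1.0 kcal/mol or less apart count as too close to call; electronic energy and the gas phase apply to every barrier here; the two barriers have the same kind of zero: the separated molecules; the energies at both levels rest on the geometries optimised at B3LYP-D3(BJ)/def2-SVP.

The tert-butyl member comes to a barrier of 14.8 kcal/mol at B3LYP-D3(BJ)/def2-SVP, the vinyl member to one of 14.0 kcal/mol: 0.8 kcal/mol apart, and so too close to call.

The tert-butyl member's barrier stands at 18.8 kcal/mol and the vinyl member's at 17.7 kcal/mol at B3LYP-D3(BJ)/def2-TZVP: the vinyl member has the lower barrier, by 1.1 kcal/mol.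

With the change of level the tert-butyl member's barrier moves by +4.0 kcal/mol and the vinyl member's by +3.7 kcal/mol: the gap (the vinyl member's barrier less the tert-butyl member's) goes from -0.8 kcal/mol to -1.1 kcal/mol and so moves by 0.3 kcal/mol.

Taking the counted pairs of the class together, 420 pairs of 327 reactions, a barrier's move has a median size of 3.9 kcal/mol, a gap's move one of 0.3 kcal/mol, and eight of ten gaps move by no more than 0.7 kcal/mol; of the 226 pairs whose gap is called at B3LYP-D3(BJ)/def2-SVP, the order at B3LYP-D3(BJ)/def2-TZVP is the same in 183, the reverse in 1 and too close to call in 42; the count takes in this pair too.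

Should a further pair of this class come up, the gap at B3LYP-D3(BJ)/def2-TZVP is usually found within 0.7 kcal/mol of the gap at B3LYP-D3(BJ)/def2-SVP; the barriers themselves move at least twice as far: 3.9 kcal/mol in the median against 0.3 kcal/mol; how true either level is lies outside these numbers.

The gap of this pair moves by 0.3 kcal/mol, which lies within the 0.7 kcal/mol that covers eight cases of ten; and an order that cannot be called at B3LYP-D3(BJ)/def2-SVP is called at B3LYP-D3(BJ)/def2-TZVP: the lower barrier is the vinyl member's.

How often such an estimate holds was counted on some computed cases of the class; for further cases it may hold less often.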